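Faced with `C[NH:4][NH:2][CH:8](N)[CH:5](N)N>>C/[N:4]=[NH+:2]/[CH-:8]N.N[CH2:5]N`, the forecaster thought of a fragmentation. What can be read off the drawing? N4 carries the methyl group and H4 and is joined to N2. N2 is joined to C8, C8 bears one amino group and is bonded to C5, and C5 bears two amino groups. On the right of the arrow, C8-C5 breaks, N4-H4 breaks and C5-H4 forms. One fragment has a formal positive charge on N2 and a formal negative charge on C8, and the other holds C5 with its two amino groups.

The forecaster judged the cyclic array of H4, N4, N2, C8 and C5 awkward for a hydrogen transfer. The forecaster reasoned that a charge-separated product should be unstable relative to the neutral reactant. The forecaster concluded that these features and the carbon-carbon bond to be broken would push the barrier up. It reasoned that an endothermic step should have a late transition state because the product would resemble that transition state. The C8-C5 bond should then be strongly stretched. The N4-H4 bond should be largely broken. The forecaster guessed a number for the barrier and for each of these two lengths.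

What has to be known to test all this? The height of the climb comes before anything else, and a height needs a stated convention. The level is ωB97M-V/def2-TZVP//B3LYP-D3(BJ)/def2-SVP in the gas phase and the energies are given in electronic energy, unless something else is named; a barrier is counted from the minimum at the reactant end of the path. For this step the calculation gives a 64.6 kcal/mol barrier in electronic energy above the minimum at the reactant end of the path at ωB97M-V/def2-TZVP//B3LYP-D3(BJ)/def2-SVP in the gas phase. The blind forecast of 49.0 kcal/mol for the barrier in electronic energy above the minimum at the reactant end of the path at ωB97M-V/def2-TZVP//B3LYP-D3(BJ)/def2-SVP in the gas phase was 15.6 kcal/mol too low.

And where does the path end? Next comes a reaction energy of 32.3 kcal/mol in electronic energy between the minima at the two ends of the path at ωB97M-V/def2-TZVP//B3LYP-D3(BJ)/def2-SVP in the gas phase. Is there a resting point on the way between the two ends? The path has a single stage.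

The next thing to ask about is geometry, and the carbon-carbon bond is the obvious place to begin. How far has it stretched at the saddle point? The optimised structures have C8-C5 at 1.56 Å at the reactant end of the path and C8-C5 at 2.50 Å at the transition state. The forecast of 2.15 Å for C8-C5 was 0.35 Å too short.

The same question goes to the bond that H4 leaves. Along the computed path stand N4-H4 at 1.02 Å at the reactant end of the path and N4-H4 at 1.19 Å at the transition state. The forecast of 1.35 Å for N4-H4 was 0.16 Å too long.

And how close has H4 come to its new partner? The calculation places C5-H4 at 1.53 Å, on the way to C5-H4 at 1.11 Å at the product end of the path.

Distances between different pairs of atoms are hard to compare, and the position of the saddle point calls for a common measure. Charges are IAO charges and bond orders are Wiberg bond orders in the IAO basis, at B3LYP-D3(BJ)/def2-SVP. The three bonds that form or break carry a bond order of 0.25 for C8-C5 at the transition state, a bond order of 0.58 for N4-H4 and a bond order of 0.35 for C5-H4. The link between N2 and C8 shows a bond order of 1.29 for C8-N2. The bond order of C8-C5 at the transition state, 0.25, is smaller than that of N4-H4, 0.58.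

What about the atoms themselves? H4 goes from a charge of 0.21 e on H4 at the reactant end of the path to a charge of 0.18 e on H4 at the transition state. C5 goes from a charge of 0.08 e on C5 at the reactant end of the path to a charge of -0.16 e on C5 at the transition state.

How far has each bond travelled, then, on its own scale? C8-C5 has made 73% of its change in bond order, while N4-H4 has made 37% of its change in bond order. C5-H4 has made 38% of its change in bond order. C8-C5 is further along than C5-H4 at the transition state, and at the transition state, N4-H4 is less advanced than C8-C5. On average the three forming and breaking bonds stand at 49% of their change in bond order at the transition state. The blind forecast that the transition state would be late does not hold: the saddle point is central.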